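The forecaster could see the drawn structures and the list of changing bonds. It could see no number from any calculation. So I begin with the drawing: `[C:4](C/C(c1sc2c(n1)cccc2)=C\c1cccc(C(F)(F)F)c1)(=O)[O-:2].[CH3:3][Cl:6]>>[C:4](C/C(=C\c1cc(C(F)(F)F)ccc1)c1nc2ccccc2s1)(=O)[O:2][CH3:3].[Cl-:6]`

What happens here is a displacement of halide from an alkyl halide by a carboxylate.

What can I read off? The substrate ends in a carboxylate, and O2 carries the formal negative charge. A methylene group joins C4 to the rest of the framework. The aryl ring bears a trifluoromethyl group. The chloromethane offers C3, bonded to Cl6. In the products, O2-C3 is a new bond, C3-Cl6 is lost, and chloride stands alone. One bond forms and one breaks.

Now the forecaster's reasoning, which I commit to paper before any number. The forecaster pictured O2 attacking C3 from the side opposite Cl6. It reasoned that the carboxylate would be a fairly weak nucleophile, with its charge shared over two oxygens. It argued that attack would cost energy to localize charge on O2. The forecaster thought that the groups beyond the methylene would act only through a modest field effect. Chloride should be a good leaving group. The forecaster judged that forming the neutral ester would release energy. It assumed that delocalization would raise the intrinsic barrier somewhat. It concluded that these pulls would roughly offset each other, and it guessed a single barrier. The driving force should make the transition state slightly early. It reasoned that the large radius of chlorine would demand a long bond all the same. It guessed one length for each of the two bonds.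

Now the calculation. The energies and coordinates rest on OrbMol v2 (a neural network potential). Energies are gas-phase electronic energy, counted from the two partners' complex, if nothing else is said.

How high is the climb? The computation yields an 18.5 kcal/mol barrier. The blind guess of 19.0 kcal/mol for the barrier came out 0.5 kcal/mol too high. The barrier comes from one initial conformer.

What does the saddle point look like? Its geometry has an angle O2-C3-Cl6 of 176° in the transition state.

I want bond orders next. Charges and Wiberg bond orders are those of GFN2-xTB. The saddle point carries an O2-C3 bond order of 0.35 in the transition structure and a C3-Cl6 bond order of 0.52. The carboxylate belongs in this picture too, with a C4-O2 bond order of 1.41.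

Lengths now, one bond at a time. Take C3-Cl6. The reactant has C3-Cl6 measuring 1.81 Å at the reactant end. The saddle point has C3-Cl6 at 2.27 Å at the transition state. The guess of 2.13 Å for C3-Cl6 came out 0.14 Å too short.

Now O2-C3. The product has O2-C3 at 1.45 Å at the path's end. The saddle point has O2-C3 measuring 1.98 Å at the saddle point. The guess of 1.98 Å for O2-C3 came out right to the printed digit. The potential approximates ωB97M-V in def2-TZVPD.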